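The question asks which bonds change when the amine-borane `[BH3-:7][NH+:5](C1CC1)C1CC1` meets formaldehyde `[CH2:6]=[O:9]`, and how high the barrier of that step stands.

Nitrogen N5 carries two cyclopropyl groups, the hydrogen H5 and the boron B7, four substituents in all, and it is drawn with a formal positive charge. Boron B7 carries N5 and three hydrogens, of which H7 is the one that moves, and it is drawn with a formal negative charge. Each cyclopropyl group is a three-membered carbon ring. In the partner, carbon C6 is double-bonded to oxygen O9 and bears two hydrogens.

The reaction as drawn is `C1CC1[NH+:5](C1CC1)[BH3-:7].[CH2:6]=[O:9]>>C1CC1[N:5](C1CC1)[BH2:7].[CH3:6][OH:9]`. Read across the arrow, H7 leaves B7 and ends on C6, while H5 leaves N5 and ends on O9. H5-N5 breaks and B7-H7 breaks. H5-O9 forms and H7-C6 forms. C6-O9 drops to a single bond. Both travelling hydrogens come from the amine-borane and both end on the carbon and oxygen of formaldehyde, so the step is a transfer of two hydrogens from one molecule to the other. The products are `[BH2:7][N:5](C1CC1)C1CC1` and methanol, `[CH3:6][OH:9]`. In methanol, C6 carries three hydrogens, the former H7 among them, and O9 carries the former H5. In `[BH2:7][N:5](C1CC1)C1CC1`, N5 has three substituents, the two cyclopropyl groups and B7, and B7 has N5 and two hydrogens. Both formal charges of the amine-borane are gone from this drawing. The link between N5 and B7 is drawn single on both sides of the arrow.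

No structure was relaxed in a solvent: each number there rests on single points at the gas-phase geometries and is set against the gas phase; energies are electronic, at B3LYP-D3(BJ)/def2-SVP, the barrier counted from the complex of the two partners; 0.5 kcal/mol or less counts as about the same. For the step as drawn, the calculation finds a barrier of 5.5 kcal/mol in the gas phase. The conductor-like model raises the barrier by 3.8 kcal/mol in acetonitrile and raises it by 2.1 kcal/mol in toluene. SMD raises the barrier by 4.3 kcal/mol in acetonitrile and raises it by 1.6 kcal/mol in toluene. For each solvent the two continuum models, the conductor-like one and SMD, give barriers within 0.5 kcal/mol of each other. Charges are IAO charges. The named atoms are the boron-bound hydrogen H7, the nitrogen-bound hydrogen H5, the nitrogen N5, the formaldehyde carbon C6, the boron B7 and the formaldehyde oxygen O9: H5-N5 breaks, B7-H7 breaks, H5-O9 forms, H7-C6 forms, and C6-O9 drops to a single bond. Signs aside, the named atoms bear about as much charge at the transition state as at the reactant end of the path. In every 100 steps computed alike whose named atoms bear about as much charge, signs aside, at the transition state, acetonitrile in the conductor-like model lowers the barrier in 48, raises it in 17 and leaves it about the same in 35: this step belongs to the 17 with the higher barrier; in SMD acetonitrile raises this step's barrier.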